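`C[C:5]1(C)[C:1](=O)[CH:2]=[C:3]1Oc1ccccc1`

A: The one bond that has to break is C1-C5, the ring bond between the carbonyl carbon C1 and the carbon C5 with its two methyl groups, in `C[C:5]1(C)[C:1](=O)[CH:2]=[C:3]1Oc1ccccc1>>C[C:5](C)=[C:3](Oc1ccccc1)[CH:2]=[C:1]=O`. No pair of atoms that was apart comes to be bonded.

B: And the other ring bonds?

A: C1-C2 rises to a double bond, C3-C5 rises to a double bond, and C2-C3 drops to a single bond. The carbonyl oxygen stays on C1, and the phenoxy group stays on C3. The four-membered ring of the reactant is open in the product.

The step drawn here, read from left to right, is an electrocyclic ring opening of a cyclobutenone to a vinylketene.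

B: Where do the structures come from?

A: The saddle point and the minima on both sides were optimised at B3LYP-D3(BJ)/def2-SVP. Every other level here is a single point on those geometries.

B: Then three things are open. How high is the barrier to this opening, what does the reaction energy come to, and how far do those numbers differ from level to level?

A: What follows is electronic energy at B3LYP-D3(BJ)/def2-SVP in the gas phase wherever nothing else is named, with each barrier counted from the reactant at its lowest located minimum. The calculation finds a barrier of 25.6 kcal/mol in electronic energy above the reactant at its lowest located minimum at B3LYP-D3(BJ)/def2-SVP in the gas phase. For the two ends of the step there is a reaction energy in electronic energy between the reactant and the product, each at its lowest located minimum at B3LYP-D3(BJ)/def2-SVP in the gas phase that comes to 0.2 kcal/mol.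

B: Keep the structures and change the functional, with the basis set as it was. What does PBE0-D3(BJ)/def2-SVP give?

A: It gives a barrier of 28.7 kcal/mol in electronic energy above the reactant at its lowest located minimum at PBE0-D3(BJ)/def2-SVP//B3LYP-D3(BJ)/def2-SVP in the gas phase. The two ends of the step come with a reaction energy in electronic energy between the reactant and the product, each at its lowest located minimum at PBE0-D3(BJ)/def2-SVP//B3LYP-D3(BJ)/def2-SVP in the gas phase that comes to 5.1 kcal/mol. Set against B3LYP-D3(BJ)/def2-SVP, PBE0-D3(BJ)/def2-SVP//B3LYP-D3(BJ)/def2-SVP raises the barrier, counted from the reactant at its lowest located minimum, by 3.1 kcal/mol, both in electronic energy in the gas phase.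

B: Now keep that functional and change the basis set. What about PBE0-D3(BJ)/def2-TZVP?

A: Here the opening has a barrier of 27.5 kcal/mol in electronic energy above the reactant at its lowest located minimum at PBE0-D3(BJ)/def2-TZVP//B3LYP-D3(BJ)/def2-SVP in the gas phase. Its two ends carry a reaction energy in electronic energy between the reactant and the product, each at its lowest located minimum at PBE0-D3(BJ)/def2-TZVP//B3LYP-D3(BJ)/def2-SVP in the gas phase that comes to 4.1 kcal/mol. Set against B3LYP-D3(BJ)/def2-SVP, PBE0-D3(BJ)/def2-TZVP//B3LYP-D3(BJ)/def2-SVP raises the barrier, counted from the reactant at its lowest located minimum, by 1.9 kcal/mol, both in electronic energy in the gas phase.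

B: One level remains, with another functional on that basis set: ωB97M-V/def2-TZVP. What stands there for the breaking of C1-C5?

A: The saddle point then lies at a barrier of 29.7 kcal/mol in electronic energy above the reactant at its lowest located minimum at ωB97M-V/def2-TZVP//B3LYP-D3(BJ)/def2-SVP in the gas phase. The step as a whole shows a reaction energy in electronic energy between the reactant and the product, each at its lowest located minimum at ωB97M-V/def2-TZVP//B3LYP-D3(BJ)/def2-SVP in the gas phase that comes to 3.6 kcal/mol. Set against B3LYP-D3(BJ)/def2-SVP, ωB97M-V/def2-TZVP//B3LYP-D3(BJ)/def2-SVP raises the barrier, counted from the reactant at its lowest located minimum, by 4.1 kcal/mol, both in electronic energy in the gas phase.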